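A: Start from the drawn structures. The hydroxy member is `C[C:2]1=[C:4](O)[C:5](=[O:1])[N:6](C)C1`, a five-membered ring in which N6 is bonded to the carbonyl carbon C5, and C4 links C5 to the methyl-bearing C2. The whole step reads `C[C:2]1=[C:4](O)[C:5](=[O:1])[N:6](C)C1>>C[C@:2]1([C:4](O)=[C:5]=[O:1])C[N:6]1C`.
B: And the partner?
A: The hydrogen member, `C[C:2]1=[CH:4][C:5](=[O:1])[N:6](C)C1`, going as `C[C:2]1=[CH:4][C:5](=[O:1])[N:6](C)C1>>C[C@@:2]1([CH:4]=[C:5]=[O:1])C[N:6]1C`. The one change is the group on C4. C4 gains and loses no drawn bond to N6. It stands next to C2, where N6-C2 forms, and next to C5, where N6-C5 breaks. The reacting atoms make a ring of four atoms.
B: What would one say from the structures alone?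
A: The forecaster reasoned that the hydroxy group would stabilise the reactant by conjugation with the carbonyl group, a mistaken premise, since the hydroxy lone pair is delocalised into the C2-C4 double bond and not into the carbonyl group. It reasoned that density leaving the breaking bond would gather on C4, where an oxygen lone pair should be unwelcome. The forecaster expected the hydrogen member to have the lower barrier. It expected only a small gap, because the group was thought to stand one bond away from the two reacting centres.
B: Conventions, before any energy.
A: For what comes next, energies are given in electronic energy at ωB97M-V/def2-TZVP//B3LYP-D3(BJ)/def2-SVP in the gas phase, unless something else is named, and a barrier is counted from the minimum at the reactant end of the path. On the two barriers: the blind forecast that the hydrogen member would have the lower barrier holds: the barrier in electronic energy above the minimum at the reactant end of the path at ωB97M-V/def2-TZVP//B3LYP-D3(BJ)/def2-SVP in the gas phase for the hydroxy member, 93.4 kcal/mol, is higher than that for the hydrogen member, 80.3 kcal/mol.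
B: How wide is the gap?
A: The calculation gives that the barrier in electronic energy above the minimum at the reactant end of the path at ωB97M-V/def2-TZVP//B3LYP-D3(BJ)/def2-SVP in the gas phase of the hydroxy member lies 13.1 kcal/mol above that of the hydrogen member. On its size: the blind forecast of 3.0 kcal/mol for the gap by which the hydrogen member would lie below the other, both barriers taken in electronic energy above the minimum at the reactant end of the path at ωB97M-V/def2-TZVP//B3LYP-D3(BJ)/def2-SVP in the gas phase, came out 10.1 kcal/mol too small.
B: Now the two transition states. The group stands beside C5. What of N6-C5?
A: By the calculation, N6-C5 at the transition state of the hydroxy member, 1.67 Å, is longer than that bond at the transition state of the hydrogen member, 1.62 Å.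
B: And the closing bond at C2?
A: There the calculation finds that N6-C2 at the transition state of the hydrogen member, 1.80 Å, and that bond at the transition state of the hydroxy member, 1.79 Å, are about the same.
B: How far along are the bonds?
A: A definition is needed: by bond order is meant the Wiberg bond order in the IAO basis, at B3LYP-D3(BJ)/def2-SVP. In the calculation the two forming and breaking bonds have made 53% of their change in bond order on average at the transition state of the hydroxy member, and the two forming and breaking bonds have made 48% of their change in bond order on average at the transition state of the hydrogen member. Further, the transition state is central in both members.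
B: How evenly do they change?
A: The calculation gives a synchronicity of 0.88 at the transition state of the hydroxy member and a synchronicity of 0.83 at the transition state of the hydrogen member.
B: Where does each step end?
A: At the far end of the path the calculation finds that the reaction energy in electronic energy between the minima at the two ends of the path at ωB97M-V/def2-TZVP//B3LYP-D3(BJ)/def2-SVP in the gas phase for the hydroxy member, 68.4 kcal/mol, is higher than that for the hydrogen member, 52.0 kcal/mol.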